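The bonds to be made and broken stand in the drawing `COC(=O)[C:9]([CH2:2][CH2:8][C:3](Cl)=[CH2:6])=[CH2:4]>>COC(=O)[C:9](=[CH2:2])[CH2:4][CH2:6][C:3](Cl)=[CH2:8]`: C6-C4 forms and C8-C2 breaks. Read the left side as a chain of six carbons. C4 is a methylene end, doubly bonded to C9; C9 carries the ester group and is joined to C2; C2 is joined to C8, and C8 to C3; C3 carries the chlorine and is doubly bonded to C6, the other methylene end. On the right side the same six carbons are linked in a new sequence: C2 is now the methylene end on C9, C8 is the methylene end on C3, and C4 and C6 stand in the middle of the chain. The ester group stays on C9 and the chlorine stays on C3. So the double bonds have to shift too: C2-C9 rises to a double bond, C3-C8 rises to a double bond, C9-C4 drops to a single bond and C6-C3 drops to a single bond. The step drawn here, read from left to right, is a Cope rearrangement. The molecules on the two sides of this step are the same, though atoms have changed places: the step is degenerate.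

Now follow the path from the reactant end. Unless something else is named, barriers are counted from the minimum at the reactant end of the path and given in electronic energy, in the gas phase, at B3LYP-D3(BJ)/def2-SVP. Bond orders are Wiberg bond orders in the IAO basis. The atoms to look at are C6 and C4, the two methylene ends of the left side, and C8 and C2 in the middle of its chain. The point at 2% of the stretch of the path in which the bonds change has an electronic energy at B3LYP-D3(BJ)/def2-SVP in the gas phase of 9.1 kcal/mol above the minimum at the reactant end of the path, with 2.58 Å for C6-C4 (bond order 0.07), 1.58 Å for C8-C2 (0.94).

How high is the transition state? The computed climb comes out as a barrier of 25.5 kcal/mol at B3LYP-D3(BJ)/def2-SVP in the gas phase, in electronic energy, above the minimum at the reactant end of the path. Beside it stands a barrier of 31.2 kcal/mol at ωB97M-V/def2-TZVP//B3LYP-D3(BJ)/def2-SVP in the gas phase, in electronic energy, above the minimum at the reactant end of the path.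

Where on the path does the transition state lie? 50% of the stretch of the path in which the bonds change lies before the transition state. As for the bond orders, the two forming and breaking bonds have made 49% of their change in bond order at the transition state, on average: by that measure (under 40% early, over 60% late) it is central; where it lies on the way, in per cent of the stretch, is another measure.

Do C6-C4 and C8-C2 change together or one after the other? Along the path C8-C2 lags behind C6-C4. Each of the two bonds has its own mark on the stretch. C6-C4 reaches half of its change at 39% of the stretch of the path in which the bonds change, and C8-C2 reaches half of its change at 61% of that stretch. Along the path the bonds change in one stage.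

On the far side of the transition state the atoms to look at are the same four, C6 and C4 with C8 and C2; C6-C4 is the bond that forms and C8-C2 the bond that breaks. The point at 99% of the stretch of the path in which the bonds change has an electronic energy at B3LYP-D3(BJ)/def2-SVP in the gas phase of 8.3 kcal/mol above the minimum at the reactant end of the path, with 1.58 Å for C6-C4 (bond order 0.94), 2.60 Å for C8-C2 (0.06). The point at 99% of that stretch is not the path's end: its energy stands 8.9 kcal/mol above the minimum at the product end of the path. The step comes with a -0.6 kcal/mol reaction energy at B3LYP-D3(BJ)/def2-SVP in the gas phase, in electronic energy, between the minima at the two ends of the path.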